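Question: what does the step between propene and a molecule built on a carbon bearing two amino groups, a hydroxyl group and a formyl group do to its bonds, and how high is its barrier? Read off the structures of `C=[CH:2]C.N[C:7](N)(O)[CH:4]=O>>N[CH:7](N)O.C=[C:2](C)[CH:4]=O`, C2 is the inner alkene carbon of propene and bears H2, a methyl group and, by its double bond, a methylene group; C7 bears two amino groups, a hydroxyl group and C4, and C4 is the formyl carbon, with its own hydrogen and its doubly bound oxygen. In this step, as in every member of its class, a carbon-carbon bond forms, a carbon-hydrogen bond forms, a carbon-carbon bond breaks and a carbon-hydrogen bond breaks; the members are steps that start from two molecules, all from a public data set and recomputed here. Of a structure only the changing bonds, and which of them have an atom in common, decide on membership; 10 non-hydrogen atoms is the largest member's size. H2 moves from C2 to C7: C2-H2 breaks and C7-H2 forms. The formyl group moves the other way, from C7 to C2: C7-C4 breaks and C4-C2 forms. At the saddle point C2, H2, C7 and C4 form a ring of four atoms. Two molecules emerge: in `N[CH:7](N)O`, C7 now bears the former H2 beside its two amino groups and its hydroxyl group, and in `C=[C:2](C)[CH:4]=O`, C2 now bears the formyl group beside its methyl group and its methylene group. The formyl carbon C4 now stands next to the carbon-carbon double bond. On geometries from B3LYP-D3(BJ)/def2-SVP throughout: electronic energies in the gas phase, with barriers from the separated molecules. Between B3LYP-D3(BJ)/def2-SVP and ωB97M-V/def2-TZVP this step's barrier moves by +8.2 kcal/mol: from 68.5 kcal/mol to 76.7 kcal/mol. The class's own record, 86 steps computed alike: a median move of +5.7 kcal/mol, eight of ten from +4.0 kcal/mol to +8.3 kcal/mol: this step lies inside that span. For a next step of this class computed alike: add the class's median to the barrier at B3LYP-D3(BJ)/def2-SVP and allow for 2.6 kcal/mol: in eight of ten or more of these steps the sum lay that near the barrier at ωB97M-V/def2-TZVP. This step's own barriers, 68.5 kcal/mol at B3LYP-D3(BJ)/def2-SVP and 76.7 kcal/mol at ωB97M-V/def2-TZVP, differ by 8.2 kcal/mol; the class's median added gives a sum of 74.2 kcal/mol, 2.5 kcal/mol away: within the allowance. This step is itself among the 86 steps counted.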